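`CC[N+:6](=[CH2:2])[B-:3](F)(F)[CH2:9]/[CH:4]=[CH:1]/C>>CC[N:6]([CH2:2][C@H:1](C)[CH:4]=[CH2:9])[B:3](F)F`

`C/[CH:1]=[CH:4]/[CH2:9][B-:3](F)(F)[N+:6](C1CC1)=[CH2:2]>>C[C@H:1]([CH2:2][N:6](C1CC1)[B:3](F)F)[CH:4]=[CH2:9]`

Read from left to right, both reactions drawn here are of one class: each is a transfer of the allyl group from boron to the imine carbon within the adduct of an allylborane with an imine, over a ring of six, giving an aminoborane.

The ethyl member and the cyclopropyl member differ in one group, the one on nitrogen N6: an ethyl group in the ethyl member, a cyclopropyl group in the cyclopropyl member. The rest of the two drawings is identical, but for the configuration at C1 in the products, which is arbitrary: each reaction gives both enantiomers. In each reactant N6 carries a positive charge and is double-bonded to the methylene carbon C2. N6 is also bonded to boron B3, which has a negative charge and holds two fluorines. B3 also holds the allyl chain by its methylene carbon C9; C9 is joined to C4, and C4 is double-bonded to C1, which bears a methyl group. In both reactions C1-C2 forms and C9-B3 breaks. In the same step C4-C9 rises to a double bond, while C1-C4 and N6-C2 each drop to a single bond. The changed group sits directly on N6, an atom of the reacting ring, and the bonds inside the group stay as drawn. Each product is a neutral aminoborane: N6 keeps its group and the boron with its two fluorines, and has a plain single bond to C2. C2 is bonded to C1, which carries the methyl group, a hydrogen and the new vinyl group of C4 and C9.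

The level B3LYP-D3(BJ)/def2-SVP and the gas phase apply to every barrier here; gaps of 1.0 kcal/mol or less are left uncalled; one set of geometries, from B3LYP-D3(BJ)/def2-SVP, serves both kinds of energy, and the harmonic frequencies come from there too; either member's barrier starts from the reactant at its lowest located minimum; 298.15 K and 1 atm, ideal gas, are the conditions of the free energies. Each member's transition state is a boat; the chair paths are not compared here.

In electronic energy one finds a barrier of 11.6 kcal/mol for the ethyl member and of 11.8 kcal/mol for the cyclopropyl member: the two lie 0.2 kcal/mol apart, too close to call.

For the ethyl member the barrier in free energy is 13.4 kcal/mol, for the cyclopropyl member it is 15.5 kcal/mol: the ethyl member has the lower barrier, by 2.1 kcal/mol.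

With the change of the kind of energy the ethyl member's barrier moves by +1.8 kcal/mol and the cyclopropyl member's by +3.7 kcal/mol; with its sign, as the cyclopropyl member's barrier less the ethyl member's, the gap reads +0.2 kcal/mol and then +2.1 kcal/mol: a move of 1.9 kcal/mol.

Over 213 counted pairs, made of 158 reactions of this class, a barrier's move has a median size of 1.6 kcal/mol, a gap's move one of 0.3 kcal/mol, and eight of ten gaps move by no more than 0.7 kcal/mol; where the gap is called in electronic energy, in 136 pairs, the order holds in free energy in 123, turns in none and is too close to call in 13; this pair is among those counted.

Where a further pair of the class comes in, take the gap in electronic energy as the estimate of the gap in free energy, usually to within 0.7 kcal/mol; against a gap's 0.3 kcal/mol, a barrier's own median move is 1.6 kcal/mol: twice as much or more; the 0.7 kcal/mol comes from the spread of the gaps' moves and says nothing of the error of the harmonic treatment.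

With 1.9 kcal/mol, the move of this pair's gap lies beyond the allowance of 0.7 kcal/mol; and an order that cannot be called in electronic energy is called in free energy: the lower barrier is the ethyl member's.

How often such an estimate holds was counted on some computed cases of the class; for further cases it may hold less often.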